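How do the two reactions that come next compare, from the bonds that change to what the calculation gives for each? The first reaction is `C[CH:12](C)[C:4](=O)CN.[CH2:5]=[CH2:6]>>C[CH:12](C)[CH2:5][CH2:6][C:4](=O)CN`, and the second reaction is `C[C:1](O)=[O:3].C[CH:7](N)O>>C[C:1](O)([OH:3])[C:7](C)(N)O`.

The first reaction takes two molecules. One is the amino ketone `C[CH:12](C)[C:4](=O)CN`: its carbonyl carbon, C4, carries an oxygen by a double bond and has two carbon neighbours. On one side stands C12, a carbon with one hydrogen and two methyl groups, the centre of an isopropyl group. On the other side stands a methylene carbon that bears a primary amino group. The second molecule is ethene `[CH2:5]=[CH2:6]`, two methylene carbons, C5 and C6, joined by a double bond and carrying only hydrogens. Four bonds change. C12-C5 forms, and C6-C4 forms. In the same step C12-C4 breaks, and C6-C5 drops to a single bond. Read along the drawing, the link between the isopropyl carbon and the carbonyl carbon is opened and the two ethene carbons are set into the gap: the chain now runs from C12 through C5 and C6 to C4. Those four carbons are the reacting atoms, and at the transition state they form a ring of four atoms. No hydrogen changes its place anywhere in the drawing: each carbon ends with the hydrogens it started with. The product `C[CH:12](C)[CH2:5][CH2:6][C:4](=O)CN` holds what was absent at the start: a chain of six carbons, with a methyl branch at C12 and two new methylene links in its middle. What has gone is the double bond of ethene and the direct link from the isopropyl carbon to the carbonyl carbon. The ketone group and the primary amino group come through as they were, with C4 bound to its oxygen and to the methylene carbon that bears the nitrogen.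

The level is ωB97M-V/def2-TZVP on geometries from B3LYP-D3(BJ)/def2-SVP in the gas phase throughout; each barrier is counted from the separated molecules. Zero-point and thermal terms come from a frequency calculation at B3LYP-D3(BJ)/def2-SVP, at 298.15 K. The first reaction's barrier in kcal/mol: electronic energy 78.9; with zero-point energy 79.9; enthalpy 78.8; free energy (harmonic, 1 atm) 91.9; free energy (low modes after Grimme, 1 M) 89.6.

Two other molecules go into the second reaction. One is acetic acid `C[C:1](O)=[O:3]`: its carbonyl carbon C1 bears a methyl group and a hydroxyl group and is joined to the oxygen O3 by a double bond. The other is the amino alcohol `C[CH:7](N)O`, in which one carbon, C7, carries four different substituents: a methyl group, an amino group, a hydroxyl group and the hydrogen H7. Four bonds change here as well. C7-C1 forms, and H7-O3 forms. In the same step C7-H7 breaks, and C1-O3 drops to a single bond. Read across the drawing, H7 passes from C7 to O3, and C7 attaches to C1: a carbon-hydrogen bond of the alcohol is added across the carbonyl group of the acid. The reacting atoms are C1, O3, C7 and H7, and at the transition state they form a ring of four atoms. The product `C[C:7](N)(O)[C:1](C)(O)[OH:3]` has two neighbouring carbons that each carry a methyl group. C1 now bears two hydroxyl groups, the old one of the acid and the new one made of O3 and H7. C7 keeps its methyl, amino and hydroxyl groups, and its fourth bond now runs to C1.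

The second reaction's barrier in kcal/mol: electronic energy 79.4; with zero-point energy 76.7; enthalpy 76.3; free energy (harmonic, 1 atm) 89.3; free energy (low modes after Grimme, 1 M) 87.5.

Every atom of the two partners turns up in the one product of each drawing. From 1 atm to 1 M both free-energy barriers fall by 1.9 kcal/mol at 298.15 K (RT ln 24.46): in each reaction two molecules become one saddle point. The low modes' treatment after Grimme moves the first reaction's barrier by about -0.3 and the second's by about +0.1 kcal/mol in the last step, apart from the standard state.

Both drawings share one outline. Each reaction forms two bonds, breaks one and takes one double bond down to a single bond. Each makes at least one carbon-carbon bond between its two partners, and in each the double bond given up belongs to one partner alone. The outlines part at the atoms. All four reacting atoms of the first reaction are carbons, and the bond it breaks runs between two carbons inside the ketone. The double bond it gives up is that of ethene, and the carbonyl group at C4 is carried through to the product. The second reaction has two carbons, an oxygen and a hydrogen as its reacting atoms, and the bond it breaks runs to that hydrogen. The double bond it gives up is the carbon-oxygen one of the acid, and its product holds hydroxyl groups where the acid had its carbonyl group. In the first reaction one carbon chain is cut open and a two-carbon unit goes into the cut. In the second reaction the two molecules are joined at carbon, and one hydrogen changes its partner. The ketone partner brings one oxygen and one nitrogen, the oxygen on C4 and the nitrogen on the neighbouring methylene carbon. The partners of the second reaction bring three oxygens and one nitrogen, and C7 carries a nitrogen and an oxygen directly.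

Held side by side, with the reacting atoms of each drawing in view, one or more of the bonds that form or break in the second reaction end at a hydrogen atom, in the first reaction none does; both start from two molecules and end as one; the two are paired because their electronic barriers lie within 5.0 kcal/mol, their heavy atoms within three, they share no molecule and are not of one class. The two barriers, within 1.0 kcal/mol of each other in electronic energy, lie 2.1 kcal/mol apart in free energy (low modes after Grimme, 1 M), the first reaction's the higher. Zero-point energy changes the first reaction's barrier less the second's by +3.7, the step to enthalpy by -0.7, the step to free energy by +0.1 and the last step by -0.5 kcal/mol: +2.6 kcal/mol in all, from -0.5 kcal/mol in electronic energy to +2.1 kcal/mol in free energy (low modes after Grimme, 1 M); a plus raises the first reaction's barrier against the second's. No other step moves the gap as far as zero-point energy does; among pairs of this kind (a hydrogen at the changing bonds in one reaction alone; both from two molecules to one) drawn as this one is, computed alike, in which one step leads at all, it is that step in 57 of every 100; the parts of zero-point energy and of the step to enthalpy have opposite signs. Adding zero-point energy moves the second reaction's barrier by -2.7 and the first reaction's by +1.0 kcal/mol: the second reaction's step is the lower by 3.7 kcal/mol.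

In the second reaction as drawn, C7-H7 ties H7 to the one carbon of the amino alcohol that bears the amino and hydroxyl groups. The first reaction has fifteen modes above 2,500 cm-1 in the two separate molecules and fifteen at the saddle point; the second has eleven and ten; in both the first count equals the number of bonds to hydrogen atoms; C7-H7, the one bond to hydrogen that breaks in the second reaction, stands beside one such mode that is missing at its saddle point; the first reaction has no bond to hydrogen that breaks and keeps every such mode. The modes above 2,500 cm-1 move the first reaction's barrier by +0.2 and the second's by -4.5 kcal/mol: the second reaction's part is the lower by 4.7 kcal/mol; all other modes together move the first's by +0.8 and the second's by +1.8 kcal/mol.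

Of the two reactions drawn at the start, the second is the one whose reacting atoms, C1, O3, C7 and H7, include a hydrogen. In this pair, as in 67 of 100 of its kind, the lower zero-point step is that of the reaction with a hydrogen among the atoms whose bonds form or break; here every pair of the kind is counted, whichever step leads, and only the two zero-point steps are compared. The modes above 2,500 cm-1 are the stretches of the bonds to hydrogen; in the second reaction the hydrogen whose bond breaks has no such stretch at the saddle point, and that stretch's zero-point energy comes off the barrier; all other modes together take back 1.0 kcal/mol of the 4.7 kcal/mol that the modes above 2,500 cm-1 put between the two zero-point steps.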